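The forecaster thought of a cycloreversion on seeing the lactone ring: a concerted loss of carbon dioxide, the reverse of its hetero-Diels-Alder addition to a diene.

What do the drawn structures require? The reactant `CC(C)C[C:5]1=[CH:1][CH2:7][C:9](=O)[O:4][CH2:8]1` is a six-membered lactone with an isobutyl group on the ring. The products are the diene `[CH2:7]=[CH:1][C:5](=[CH2:8])CC(C)C` and carbon dioxide, `O=[C:9]=[O:4]`. C7-C9 breaks, and C8-O4 breaks. C7-C1 rises to a double bond, C5-C8 rises to a double bond, and O4-C9 rises to a double bond. C1-C5 drops to a single bond.

Where should the transition state lie? The forecaster reasoned that trading the two ring bonds for two new pi bonds would cost electronic energy. It inferred that a step uphill in that energy should have its transition state toward the product side. The forecaster concluded that the transition state would be late.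

How high should the barrier be? The forecaster judged the barrier by what retro-cycloadditions releasing a very stable small molecule would demand.

How long should the two breaking bonds be at the transition state? The forecaster pictured both of them stretched far beyond their equilibrium values. The forecaster reasoned that the lone pairs of the ester oxygen and the allylic position of C8 would assist the cleavage of C8-O4. It expected C8-O4 to be the shorter of the two bonds at the transition state.

The barrier is the next question for the calculation. Barriers are counted from the minimum at the reactant end of the path; unless something else is named they are given in electronic energy, in the gas phase, at ωB97M-V/def2-TZVP//B3LYP-D3(BJ)/def2-SVP. The calculation gives a barrier in electronic energy above the minimum at the reactant end of the path at ωB97M-V/def2-TZVP//B3LYP-D3(BJ)/def2-SVP in the gas phase that comes to 46.3 kcal/mol. The blind forecast of 46.0 kcal/mol for the barrier in electronic energy above the minimum at the reactant end of the path at ωB97M-V/def2-TZVP//B3LYP-D3(BJ)/def2-SVP in the gas phase lies 0.3 kcal/mol under the calculated value and counts as a hit.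

Now the geometry, starting with the carbon-carbon bond of the ring. The optimised structures have C7-C9 at 1.52 Å at the reactant end of the path and C7-C9 at 1.78 Å at the transition state. The forecast of 2.25 Å for C7-C9 is 0.47 Å longer than the calculated value.

The carbon-oxygen bond of the ring is the remaining length. Along the path it runs from C8-O4 at 1.43 Å at the reactant end of the path to C8-O4 at 2.18 Å at the transition state. The forecast of 2.05 Å for C8-O4 is 0.13 Å shorter than the calculated value and counts as a hit. The guess that C8-O4 would be the shorter of the two breaking bonds at the transition state, however, does not hold: it is the longer.

What do the electrons do meanwhile? By bond order is meant the Wiberg bond order in the IAO basis, by charge the IAO charge, at B3LYP-D3(BJ)/def2-SVP. The two breaking bonds come out with a C7-C9 bond order of 0.61 at the transition state and a C8-O4 bond order of 0.29. The two carbon-carbon bonds that end up double have a C7-C1 bond order of 1.31 and a C5-C8 bond order of 1.46. The remaining pair of bonds has an O4-C9 bond order of 1.52 and a C1-C5 bond order of 1.39.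

What happens to the charge on the ring oxygen? The calculation places -0.33 e on O4 at the reactant end of the path and -0.43 e on O4 at the transition state. Its carbon partner C8 carries -0.05 e on C8 at the reactant end of the path and -0.10 e on C8 at the transition state.

Where, then, does the transition state stand on the path? C7-C9 has made 37% of its change in bond order, and C8-O4 has made 69% of its change in bond order. On average the two breaking bonds stand at 53% of their change in bond order. The blind forecast that the transition state would be late does not hold: this is a central transition state.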